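Two bonds have to be made in `c1cc(C2=CCS(=O)(=O)CC2)c(F)cc1N1C(O[C@@H](Cn2nnc([C:2]#[CH:7])c2)C1)=O.C1(CCCCC1)[N:6]=[N+:5]=[N-:1]>>C1(O[C@H](CN1c1cc(c(C2CCS(CC=2)(=O)=O)cc1)F)Cn1cc(nn1)-[c:2]1[cH:7][n:1][n:5][n:6]1C1CCCCC1)=O`: C7-N1 and C2-N6. No bond is drawn as breaking. The other bonds to watch are C7-C2 in the alkyne and N6-N5 and N5-N1 in the azide, each drawn as a multiple bond in the reactants. Read left to right, the step is a cycloaddition of an azide to a terminal alkyne that gives the 1,5-triazole.

Which groups sit on the reacting atoms? In the substrate, C7 is the terminal alkyne carbon and bears a hydrogen, while C2 bears a ring carbon of a triazole; the fluorinated aryl ring and the sulfone ring stand beyond a methylene link on that triazole. In the cyclohexyl azide, N6 bears the cyclohexyl ring, N5 is the central nitrogen with a formal positive charge, and N1 is the terminal nitrogen with a formal negative charge. The product holds one new five-membered ring. In that ring the two substituted atoms, C2 and N6, are bonded to each other, and C7, carrying its hydrogen, is bonded to N1. Both energies and geometries stem from a neural network potential, OrbMol v2. The potential stands in for ωB97M-V/def2-TZVPD. Geometries and energies both include a correction from a small network taught on similar steps at the potential's target DFT level.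

What stays open is the transition state. How long are the two new bonds there, and which of them is the shorter? Of the two forming contacts, C7-N1 at the saddle, 2.10 Å, is shorter than C2-N6, 2.16 Å. The finished ring has C7-N1 measuring 1.35 Å at the product end of the path and a C2-N6 distance of 1.35 Å at the product end of the path.

For the bonding itself, the charges and the Wiberg bond orders were computed with GFN2-xTB. What values do C7-N1 and C2-N6 have at the transition state? The optimised structure shows a C7-N1 bond order of 0.30 in the transition state and a C2-N6 bond order of 0.25. What values do C7-C2, N6-N5 and N5-N1 have there? The saddle point shows a C7-C2 bond order of 2.51, an N6-N5 bond order of 1.47 and an N5-N1 bond order of 2.07.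

How high is the barrier, and what is the energy of the whole step? For the energies, counting starts at the complex of the two partners, with gas-phase electronic energy. This step has a 24.8 kcal/mol barrier. Read from reactants to product, it comes with a -72.7 kcal/mol reaction energy from one end of the path to the other. A single arrangement and conformer of the partners was followed, and a lower one may exist.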